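`C[C:6](=O)[O:4]/[C:1](C)=[C:5](/C(F)F)[C:9](C(F)(F)F)=[O:8]`

At C6, O8-C6 forms and O4-C6 breaks. The reaction as drawn is `C[C:6](=O)[O:4]/[C:1](C)=[C:5](/C(F)F)[C:9](C(F)(F)F)=[O:8]>>C[C:6](=O)[O:8]/[C:9](C(F)(F)F)=[C:5](/C(F)F)[C:1](C)=[O:4]`. The step drawn here, read from left to right, is a 1,5-shift of an acyl group between the two oxygens of an enol ester of a 1,3-dicarbonyl compound. The reactant is a single molecule, and its reacting atoms run in a chain through O8, C9, C5, C1 and O4, with C6 joined to O4. C9 is a ketone carbon: it bears a trifluoromethyl group, has a double bond to O8, and is joined to C5 by a single bond. C5 is one end of the enol double bond C1-C5, and it bears a difluoromethyl group as well as C9. C1, at the other end of that double bond, bears a methyl group and O4. O4 is the ester oxygen, with single bonds to C1 and C6. C6 is the carbonyl carbon of the acetyl group; it bears a methyl group and a double bond to an oxygen that stays a carbonyl oxygen in both structures. As drawn, O4 and C9 stand on the same side of the C1-C5 double bond. Four further bonds change in the step: C9-C5 rises to a double bond, C1-O4 rises to a double bond, O8-C9 drops to a single bond, and C5-C1 drops to a single bond. The product is an enol ester with the acetyl group on O8, and C9 now bears that oxygen and its trifluoromethyl group on the new double bond. C1 is now a ketone carbon with its methyl group, and O8 and C1 stand on the same side of the C9-C5 double bond. The geometries come from B3LYP-D3(BJ)/def2-SVP; the barriers, electronic energies in the gas phase, count from the reactant at its lowest located minimum. This step's barrier is 12.1 kcal/mol at B3LYP-D3(BJ)/def2-SVP and 11.4 kcal/mol at B3LYP-D3(BJ)/def2-TZVP: it moves by -0.7 kcal/mol. Of its class 160 steps are computed alike: for them that move has a median of -0.1 kcal/mol, and eight of ten lie between -0.5 kcal/mol and +0.7 kcal/mol: this step lies under the lower end of that span. A small median move, -0.1 kcal/mol: on a next step of this class computed alike allow for 0.8 kcal/mol around the barrier at B3LYP-D3(BJ)/def2-SVP with the median added: so near the sum came to the barrier at B3LYP-D3(BJ)/def2-TZVP in eight of ten or more of these steps. This step's own sum, 12.0 kcal/mol, misses its barrier at B3LYP-D3(BJ)/def2-TZVP by 0.6 kcal/mol: within the allowance.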